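Notes to self on this step. Groups on the reacting atoms, straight off the drawing: `F[C:7]F.C[Si](C)(C)[C:3](C)=[CH2:2]>>C[Si](C)(C)[C@@:3]1(C)[C:7](F)(F)[CH2:2]1`. C7 carries two fluorine atoms and nothing else. C3 carries a methyl group and a trimethylsilyl group, joined through silicon. C2 is a methylene end with two hydrogens. The two ends of the double bond are therefore not alike. Partner A is `F[C:7]F`, which bears C7, and partner B is `[CH2:2]=[C:3](C)[Si](C)(C)C`, which bears C2 and C3. As drawn, from left to right, this step is an addition of a singlet carbene to an alkene (cyclopropanation).

What has to change: C7-C2 and C7-C3 form, and C2-C3 drops to a single bond. The product has a three-membered ring, with the methyl and trimethylsilyl groups on one ring carbon and the two fluorine atoms on the next.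

Open questions. Does C7 reach C2 and C3 alike, given how unlike they are? Which partner gives electrons? What does it cost to bend each partner into shape? How high is the climb, and where does the step end?

Geometry comes next, at the saddle point, which has a single imaginary frequency of 371i cm-1. The optimised structure shows 1.97 Å for C7-C2 and 2.59 Å for C7-C3 at the transition state. For scale, the product ring has a C7-C2 distance of 1.48 Å at the product end of the path and a C7-C3 distance of 1.48 Å. As for the motion across the saddle, of the stretching of the two forming bonds in the imaginary mode, C7-C2 makes up 77%.

Now the bonding. The charges are IAO charges and the bond orders are of Wiberg's kind, in the IAO basis. The saddle point carries a C7-C2 bond order of 0.47 at the transition state, a C7-C3 bond order of 0.34 and a C2-C3 bond order of 1.49. How far has each forming bond come? C7-C2 has covered 45% of the way to its product bond order, and C7-C3 has covered 33% of the way to its product bond order. Where does this structure lie between the two ends? The transition state is early. What about the shape of the path? Along the path the bonds change in one stage, with a synchronicity of 0.84 at the transition state.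

On the electrons, the flow between the two molecules is plain: partner B has given up 0.17 e of charge at the transition state, and partner A has taken up 0.17 e of charge at the transition state.

Energies from here on. The setting, unless another is named: electronic energy, B3LYP-D3(BJ)/def2-SVP, the gas phase, with a barrier measured from the complex of the two partners. On the cost of bending, the electronic distortion energy of partner A at B3LYP-D3(BJ)/def2-SVP in the gas phase, 1.5 kcal/mol, is smaller than that of partner B, 5.0 kcal/mol. Against that cost stands an electronic interaction energy of -8.2 kcal/mol between the two distorted partners at the transition state at B3LYP-D3(BJ)/def2-SVP in the gas phase.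

Now the climb itself. With the saddle point and the minima on both sides kept as optimised at B3LYP-D3(BJ)/def2-SVP, the barrier in electronic energy above the complex of the two partners in the gas phase comes to 4.6 kcal/mol at B3LYP-D3(BJ)/def2-SVP, 4.8 kcal/mol at B3LYP-D3(BJ)/6-31G(d), 8.2 kcal/mol at ωB97X-D/6-311+G(d,p) and 9.3 kcal/mol at ωB97X-D/def2-TZVP.

And the far end of the path? The step closes with a -52.0 kcal/mol reaction energy between the minima at the two ends of the path, in electronic energy at B3LYP-D3(BJ)/def2-SVP in the gas phase.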